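Take a look at the reacting atoms in this reaction and at what sits on them: `N#CC[C:3](CC#N)=[S+:4][O-:9].c1coc(C[C:7]#[CH:8])n1>>N#CC[C:3]1(CC#N)[S:4][O:9][CH:8]=[C:7]1Cc1ncco1`.

As drawn, from left to right, this step is a 1,3-dipolar cycloaddition of a sulfine (a thiocarbonyl oxide) to an alkyne.

What do you see on the left? In the sulfine, C3 carries two cyanomethyl groups, each a methylene with a cyano group at its end, and C3 is double-bonded to S4. S4 carries the formal plus charge and is bonded to O9, which carries the formal minus charge. And the alkyne? It is terminal: C8 bears a hydrogen, and C7 bears a methylene group. That methylene links C7 to an oxazole ring, at the ring carbon that stands between the ring oxygen and the ring nitrogen.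

Which bonds must change between these two molecules? Two bonds form: C3-C7 joins the sulfine carbon to the inner alkyne carbon, and O9-C8 joins the oxygen to the terminal alkyne carbon. C3-S4 drops to a single bond. C7-C8, drawn as a triple bond on the left, stands as a double bond on the right.

What do you get on the right? A ring of C3, S4, O9, C8 and C7, with no formal charge on S4 or O9. C3 now has four single bonds, and S4 has two, one to C3 and one to O9.

Nothing was optimised in a solvent model: the gas-phase geometries are kept, and the energy in such a model is computed on them as they are; each barrier stands above the separated molecules; every barrier here is an electronic energy at B3LYP-D3(BJ)/def2-SVP. This step's barrier is 8.0 kcal/mol in the gas phase and 11.3 kcal/mol in a conductor-like polarizable continuum model of toluene; the shift with the change of medium is +3.3 kcal/mol. With 695 steps of this class counted, a median shift of +1.7 kcal/mol is found, and a span of +0.9 kcal/mol to +2.3 kcal/mol for eight of ten; this step is one of the counted; it lies above that span. Should a further step of the class come up, the barrier in the gas phase plus 1.7 kcal/mol serves as the estimate of the one in the conductor-like model of toluene; that estimate has a margin of 0.8 kcal/mol, the farthest that the span runs from its median; the margin takes up the spread of the shift: how near a continuum model comes to a real solvent is another matter. For the step at hand, 8.0 kcal/mol plus 1.7 kcal/mol gives 9.7 kcal/mol; the calculation in the conductor-like model of toluene gives 11.3 kcal/mol; the two lie 1.6 kcal/mol apart, outside the margin; without the 1.7 kcal/mol of the rule the gap is 3.3 kcal/mol. The def2-SVP basis is too small for the bonds of oxidised sulfur. This step's gas-phase barrier is better taken from ωB97M-V/def2-TZVP, which on the same geometries gives 20.3 kcal/mol.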